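In `C/[CH:5]=[CH:9]\[CH:7]=[CH2:6].COC(=O)[CH:8]=[CH2:2]>>COC(=O)[C@H:8]1[CH2:6][CH:7]=[CH:9][C@H:5](C)[CH2:2]1` two new carbon-carbon bonds have to form, C6-C8 and C5-C2, each joining an end of the diene to an end of the alkene. One molecule is an open-chain diene whose four chain carbons run C5, C9, C7, C6. C6 is an unsubstituted methylene end, while C5 carries a methyl group that stands cis to C7 across the double bond at C5. The other molecule is methyl acrylate, an alkene with a methoxycarbonyl group, the ester group, on C8 and a methylene end at C2. As drawn, C9-C5 drops to a single bond, C6-C7 drops to a single bond, C8-C2 drops to a single bond, and C7-C9 rises to a double bond. The product is a six-membered carbon ring with one double bond, in which C5 bears the methyl group, C8 bears the ester group, and C2 lies between them. At the transition state the reacting atoms form a ring of six atoms; the path is endo, with the methoxycarbonyl group as the reference group, and that group's carbonyl is s-cis.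

We have computed 31 reactions of this reaction's class ourselves and counted them into a card (the numbers of one class's reactions, counted together); as drawn, each of them is a Diels-Alder reaction; without exception they pair a 1-substituted open-chain diene with a monosubstituted alkene; the card takes, of each reaction, the path that puts the dienophile's carbonyl, cyano or nitro group on its double bond endo (under the diene, towards its two inner carbons) and places the carbon that bears it 1,3 to the diene's substituted carbon on the new ring. The setting: electronic energy, ωB97M-V/def2-TZVP//B3LYP-D3(BJ)/def2-SVP, the gas phase; a barrier is measured from the separated molecules. The card's median barrier is 18.5 kcal/mol, and eight of ten of its barriers lie between 14.6 kcal/mol and 22.4 kcal/mol. Tried on its own members, each left out in turn, the median of the others misses the calculated barrier by 3.6 kcal/mol on the mean; 10% of these estimates lie within two kcal/mol. The estimate for this reaction is 17.6 kcal/mol: the median of the members beside it. The calculation on this reaction itself puts the barrier at 22.1 kcal/mol. Among the card's barriers this one lies inside the span that holds eight of ten. The estimate missed by 4.5 kcal/mol, too low; that is larger than the card's mean error of 3.6 kcal/mol. For the two forming bonds the card keeps two counts: one of the shorter and one of the longer in each reaction; at the saddle point, in eight of ten of the card's reactions the shorter forming bond (C5-C2 here) measures between 2.06 Å and 2.15 Å; the card's estimate is 2.11 Å, the calculated length 2.10 Å; in eight of ten of the card's reactions the longer forming bond (C6-C8 here) measures between 2.33 Å and 2.52 Å; the card's estimate is 2.42 Å, the calculated length 2.44 Å.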